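Which atoms of this molecule change their partners, and what stands on each side of the step?

Read the groups off the drawing, `C[Si:1](C)(C)[N:5]1CC[C@@H](C(F)F)[C:8]1=[O:6]>>C[Si:1](C)(C)[O:6][C:8]1=[N:5]CC[C@H]1C(F)F`: on the left, the ring nitrogen N5 bears silicon Si1 with its three methyl groups, and its ring neighbour C8 is a carbonyl carbon with O6 as the oxygen. The step drawn here, read from left to right, is a 1,3-shift of a silyl group from nitrogen to oxygen.

The left-hand molecule is a five-membered cyclic amide, with N5 and C8 both in the ring. Beyond N5 and O6, C8 has one further neighbour, a ring carbon that carries a difluoromethyl group and one hydrogen and is a stereocentre. N5 has a ring methylene as its third partner. The right-hand molecule is a cyclic silyl imidate: O6 bears the trimethylsilyl group and links it to C8, and N5 has its two ring carbons as its sole partners. On the product side Si1-O6 is the new bond, and Si1-N5 is gone. N5-C8 rises to a double bond, and C8-O6 drops to a single bond.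

The geometries come from B3LYP-D3(BJ)/def2-SVP and stay the same at both levels; a reaction energy is the difference between the reactant and the product, each at its lowest located minimum; the energies are electronic, in the gas phase. From B3LYP-D3(BJ)/def2-SVP to ωB97M-V/def2-TZVP this step's reaction energy goes from 7.6 kcal/mol to 4.5 kcal/mol: a shift of -3.1 kcal/mol. For this class (198 counted steps), shifts run from -2.9 kcal/mol to -1.3 kcal/mol in eight cases of ten, with a median of -1.7 kcal/mol; this step is among those counted and lies under that span. For a further step of this class, take 1.7 kcal/mol off the value at B3LYP-D3(BJ)/def2-SVP, and the result estimates its reaction energy at ωB97M-V/def2-TZVP, give or take 1.2 kcal/mol, that span's farthest reach from its median; the margin is on the shift between the two levels alone, not on how accurate either level is. For this step the rule yields 7.6 kcal/mol less 1.7 kcal/mol, that is 5.9 kcal/mol, where ωB97M-V/def2-TZVP gives 4.5 kcal/mol, 1.4 kcal/mol away, outside the margin.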